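The forecaster thought at once of a thermal shift of a methyl group from one terminus of a three-atom unit to the other. What the drawn structures themselves say is brief. In the reactant `C[C:5](C)=[C:6](N)[N:2](N)[CH3:9]` the methyl carbon C9 is bonded to N2, N2 is bonded to C6, and C6 is doubly bonded to C5, which carries two methyl groups. In the product `C[C:5](C)(/[C:6](N)=[N:2]/N)[CH3:9]` the C9-N2 bond is lost and C9-C5 is a new bond. N2-C6 rises to a double bond and C6-C5 drops to a single bond. The four reacting atoms, C9, N2, C6 and C5, close a four-membered ring at the transition state.

The forecaster reasoned that a saturated carbon shifting on one face of an allyl-type unit is disfavoured by symmetry, since its single orbital could not bond in phase to both termini, but this is mistaken as a general rule: it holds only with retention at that carbon, and the shift with inversion is symmetry-allowed. From its premise the forecaster reasoned that the barrier should lie beyond those of ordinary pericyclic reactions. The forecaster thought that the two amino groups would moderate the barrier by feeding electron density into the three-atom unit. The migrating methyl was expected to be partly detached from both N2 and C5, so that both contacts should be long. The forecaster argued that this demand should place the transition state in a central position, although it expected the step to release energy.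

Now the calculation. By bond order is meant the Wiberg bond order in the IAO basis, by charge the IAO charge, at B3LYP-D3(BJ)/def2-SVP on the data set's geometries. The geometry of the saddle point has C9-C5 at 2.42 Å and C9-N2 at 2.05 Å at the transition state. For the migrating carbon the calculation gives a bond order of 0.39 for C9-C5 and a bond order of 0.45 for C9-N2. Within the three-atom unit it gives a bond order of 1.45 for N2-C6 and a bond order of 1.20 for C6-C5. On how far each of the two bonds to C9 has come: C9-C5 has made 39% of its change in bond order, and C9-N2 has made 56% of its change in bond order. As a single figure, on average the two forming and breaking bonds stand at 47% of their change in bond order. The charge analysis gives a charge of -0.34 e on C9, a charge of -0.22 e on N2 and a charge of -0.13 e on C5.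

The remaining question is how high the saddle point stands, and a convention is needed for that: barriers are counted from the reactant as the data set optimised it on its own; unless something else is named they are given in electronic energy, in the gas phase, at B3LYP-D3/TZVP. Bond orders and charges are ours, at B3LYP-D3(BJ)/def2-SVP on the geometries of the RGD1 data set; the energies are that set's own, at B3LYP-D3/TZVP; the set assigned the saddle point to this reaction with a trained classifier, and it reports no path followed from it at a DFT level. For the forward step the calculation gives a barrier in electronic energy at B3LYP-D3/TZVP in the gas phase (above the reactant as the data set optimised it on its own) that comes to 67.6 kcal/mol. The balance between the two sides is a -22.3 kcal/mol reaction energy in electronic energy at B3LYP-D3/TZVP in the gas phase (between the molecules of the two sides, each as the data set optimised it on its own). For the way back the calculation gives a reverse barrier of 90.0 kcal/mol in electronic energy at B3LYP-D3/TZVP in the gas phase (above the product as the data set optimised it on its own).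

The verdicts can be taken item by item. On the position of the saddle point: the blind forecast that the transition state would be central holds: the saddle point is central. On the breaking bond: the blind forecast of 2.05 Å for C9-N2 at the transition state came out exactly right, which counts as a hit. On the forming bond: the forecast of 2.20 Å for C9-C5 came out 0.22 Å too short. On the height of the barrier: the blind forecast of 45.0 kcal/mol for the barrier in electronic energy at B3LYP-D3/TZVP in the gas phase (above the reactant as the data set optimised it on its own) came out 22.6 kcal/mol too low.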